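`C1CCC([C@@H:2]([CH:9]=[CH2:7])[S:5][C:3]#[N:1])C1>>C1CCC(/[CH:2]=[CH:9]/[CH2:7][N:1]=[C:3]=[S:5])C1`

`Clc1ccc([C@@H:2]([CH:9]=[CH2:7])[S:5][C:3]#[N:1])cc1>>Clc1ccc(/[CH:2]=[CH:9]/[CH2:7][N:1]=[C:3]=[S:5])cc1`

The two reactions shown share their class: either one, taken from left to right as drawn, is a [3,3]-sigmatropic rearrangement of an allylic cyanate or thiocyanate to an isocyanate or isothiocyanate.

The single change between the two structures is the group on C2: a cyclopentyl ring in the cyclopentyl member, a 4-chlorophenyl ring in the 4-chlorophenyl member. On the left-hand side of each reaction stands the allylic thiocyanate, in which C2 carries that group, one hydrogen, the vinyl unit of C9 and C7, and S5, with S5 bonded to the cyano group of C3 and N1. On the right-hand side stands the allylic isothiocyanate, in which C7 is a methylene carbon bonded to N1, and N1, C3 and S5 make up the isothiocyanate group. For both members, the right-hand side has the N1-C7 bond, which is absent on the left-hand side, and the S5-C2 bond is gone. C2-C9 rises to a double bond, and C9-C7 drops to a single bond. C3-S5 rises to a double bond, and N1-C3, drawn triple on the left-hand side, is drawn double on the right-hand side. On both sides the changed group sits directly on C2, an atom whose bonds change. In the 4-chlorophenyl member the chlorine stands on the ring carbon opposite the one bonded to C2, away from the atoms whose bonds change.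

Right-hand side less left-hand side, taken between the reactant and the product, each at its lowest located minimum: that is either member's reaction energy; only the kind of energy changes; level and medium stay B3LYP-D3(BJ)/def2-SVP and the gas phase; reaction energies are ranked with their signs, the more negative being the lower, and not ranked at 1.0 kcal/mol or less apart; reactants and products keep the structures optimised at B3LYP-D3(BJ)/def2-SVP, where their harmonic frequencies are computed as well; free energy is meant at 298.15 K, with each molecule as an ideal gas at 1 atm.

For the reaction energy in electronic energy the calculation returns -12.3 kcal/mol for the cyclopentyl member and -17.2 kcal/mol for the 4-chlorophenyl member; the difference comes to 4.9 kcal/mol, and the lower value belongs to the 4-chlorophenyl member.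

In free energy the reaction energy of the cyclopentyl member is -12.8 kcal/mol and that of the 4-chlorophenyl member -16.4 kcal/mol, so that the 4-chlorophenyl member lies 3.6 kcal/mol lower.

The difference, the 4-chlorophenyl member's reaction energy less the cyclopentyl member's, is what a formal exchange would cost or give: the 4-chlorophenyl member's reaction forwards together with the cyclopentyl member's backwards.

From electronic energy to free energy, -0.5 kcal/mol is the shift of the cyclopentyl member's reaction energy and +0.8 kcal/mol that of the 4-chlorophenyl member's: the difference goes from -4.9 kcal/mol to -3.6 kcal/mol, a change of 1.3 kcal/mol.

In this class, where 205 pairs of 147 reactions are counted, a pair's difference changes by a median of 0.7 kcal/mol, against 0.6 kcal/mol for a reaction energy alone, both as sizes; in eight pairs out of ten the change is 1.3 kcal/mol or less; for the 151 pairs that can be ranked in electronic energy, the ranking in free energy is the same in 121, reversed in none and too close to call in 30; this pair is part of that count.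

Looking ahead to the next pair of this class, the difference in electronic energy serves as the estimate in free energy, to within 1.3 kcal/mol eight times out of ten; the ranking is kept in 121 of 151 ranked pairs; in this class one reaction energy alone shifts no more than a difference changes: 0.6 kcal/mol against 0.7 kcal/mol in the median; the counts compare one setting with the other and give no verdict on the harmonic treatment.

Carried over unchanged, this pair's difference would be off by 1.3 kcal/mol, within the 1.3 kcal/mol allowed; the ranking is the same both times: the 4-chlorophenyl member lies lower in electronic energy and in free energy.

How often such an estimate holds was counted on some computed cases of the class; for further cases it may hold less often.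

B3LYP-D3(BJ)/def2-SVP puts the electronic reaction energies too low: on the same geometries ωB97M-V/def2-TZVP gives -4.4 kcal/mol for the cyclopentyl member and -7.7 kcal/mol for the 4-chlorophenyl member.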